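`N#CC[N:6]=[N+:4]=[N-:1].COC(=O)c1ccc([C:7]#[CH:3])cc1`

What happens to the barrier of this azide cycloaddition if the group on C7 is changed from 4-(methoxycarbonyl)phenyl to (methoxycarbonyl)methyl?

Good question, and we can begin with the drawings alone. The aryl case is `N#CC[N:6]=[N+:4]=[N-:1].COC(=O)c1ccc([C:7]#[CH:3])cc1>>COC(=O)c1ccc(-[c:7]2[n:6](CC#N)[n:4][n:1][cH:3]2)cc1`, and the other case is `N#CC[N:6]=[N+:4]=[N-:1].COC(=O)C[C:7]#[CH:3]>>COC(=O)C[c:7]1[n:6](CC#N)[n:4][n:1][cH:3]1`. In both, the azide carries a cyanomethyl group on N6, with N4 in the middle and N1 at the open end. The alkyne has a hydrogen on C3, and C7 holds the group we are changing. Two bonds form, N6-C7 and N1-C3. The product in each drawing has a ring of five atoms, three nitrogens and two carbons. So the change sits directly on a reacting atom. In the 4-(methoxycarbonyl)phenyl member a benzene ring is bonded straight to C7, and the ester group stands para on that ring. In the (methoxycarbonyl)methyl member a methylene carbon stands between C7 and the ester group.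

Now, what would one expect from these structures alone? The forecaster reasoned that the methylene carbon would insulate the ester group from the triple bond. It expected that alkyne to behave like an ordinary alkyl alkyne. The forecaster thought the aryl alkyne would be different in kind, with the ring conjugated to the triple bond. It reasoned that the para ester would pull electron density out of the ring and leave the alkyne electron poor. It expected a narrower orbital gap with the azide, and it expected partial charges to spread over the ring into the carbonyl. It argued that the ring would also support the partly formed bond at C7 through conjugation. The forecaster expected the 4-(methoxycarbonyl)phenyl member to have the lower barrier, and it guessed a size for the gap.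

Energies are given in electronic energy at ωB97M-V/def2-TZVP//B3LYP-D3(BJ)/def2-SVP in the gas phase and a barrier is counted from the separated molecules, unless something else is named. The blind forecast that the 4-(methoxycarbonyl)phenyl member would have the lower barrier does not hold: the barrier in electronic energy above the separated molecules at ωB97M-V/def2-TZVP//B3LYP-D3(BJ)/def2-SVP in the gas phase for the 4-(methoxycarbonyl)phenyl member, 17.3 kcal/mol, is higher than that for the (methoxycarbonyl)methyl member, 15.7 kcal/mol. Between the two members, the barrier in electronic energy above the separated molecules at ωB97M-V/def2-TZVP//B3LYP-D3(BJ)/def2-SVP in the gas phase of the 4-(methoxycarbonyl)phenyl member lies 1.6 kcal/mol above that of the (methoxycarbonyl)methyl member. On the size of that gap, the blind forecast of 2.0 kcal/mol for the gap by which the 4-(methoxycarbonyl)phenyl member would lie below the other, both barriers taken in electronic energy above the separated molecules at ωB97M-V/def2-TZVP//B3LYP-D3(BJ)/def2-SVP in the gas phase, came out 3.6 kcal/mol too large.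

Now look at each transition state. The varied group stands on C7. Start with N6-C7, the bond at that carbon, and set N1-C3 beside it: N6-C7 at the transition state of the 4-(methoxycarbonyl)phenyl member, 2.25 Å, is longer than N1-C3, 2.11 Å. Turning to the other member, N1-C3 at the transition state of the (methoxycarbonyl)methyl member, 2.12 Å, is shorter than N6-C7, 2.25 Å. For what comes next, bond orders are Wiberg bond orders in the IAO basis, at B3LYP-D3(BJ)/def2-SVP. Set side by side, the two members are about the same in the N6-C7 distance, the N1-C3 distance, the mean share of their change in bond order that the two forming bonds have made and the synchronicity, all at the transition state. Along the reaction path, the transition state is early in both members.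

Where the step ends comes next: the reaction energy in electronic energy between the separate, relaxed molecules of the two sides at ωB97M-V/def2-TZVP//B3LYP-D3(BJ)/def2-SVP in the gas phase for the (methoxycarbonyl)methyl member, -78.2 kcal/mol, is lower than that for the 4-(methoxycarbonyl)phenyl member, -73.2 kcal/mol. Finally, the two transition states also carry a second pair of barriers: the barrier in electronic energy above the separated molecules at B3LYP-D3(BJ)/def2-SVP in the gas phase for the 4-(methoxycarbonyl)phenyl member, 11.4 kcal/mol, is higher than that for the (methoxycarbonyl)methyl member, 8.7 kcal/mol.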